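The forecaster thought first about what the two structures would become. The reaction as drawn is `C=C[C:2]#[N+:6][O-:3].COC[C:4]#[CH:8]>>C=C[c:2]1[n:6][o:3][cH:8][c:4]1COC`. As drawn, from left to right, this step is a 1,3-dipolar cycloaddition of a nitrile oxide to an alkyne. Partner A is `C=C[C:2]#[N+:6][O-:3]`, which bears C2, O3 and N6, and partner B is `[CH:8]#[C:4]COC`, which bears C4 and C8.

The drawing can be read directly. In partner A, C2 carries a vinyl group and is triply bonded to N6, which bears a formal positive charge, while O3 on N6 bears a formal negative charge. In partner B, a methoxymethyl group stands on C4, and C8 is the terminal carbon of the alkyne, with its hydrogen. The product holds a ring of five atoms: C2, N6, O3, C8 and C4. C2-C4 and O3-C8 are the new bonds. The vinyl group stays on C2, and the methoxymethyl group stays on C4.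

The forecaster expected the new ring to make the step strongly exothermic. It reasoned that this would push the transition state toward the reactant side, and it judged the saddle point to be early. Both forming bonds should then remain well beyond their final lengths at that point. The forecaster mistook the carbon end of partner A for the more nucleophilic terminus, which in a nitrile oxide is the oxygen. It reasoned that overlap between C2 and C4 should therefore be the better developed. It guessed that C2-C4 would be the shorter forming bond and O3-C8 the longer one. On the barrier, the forecaster argued that an alkyne should be a little less reactive than a matched alkene. It assumed that partner B would be unactivated. The forecaster reasoned that the vinyl group would conjugate with partner A and slow it somewhat.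

The level is B3LYP-D3(BJ)/def2-TZVP//B3LYP-D3(BJ)/def2-SVP in the gas phase, the energies are given in electronic energy and a barrier is counted from the complex of the two partners, unless something else is named. The saddle point in the calculation carries a single imaginary frequency of 439i cm-1. The path runs in one stage. Within that imaginary mode the stretching is shared out: C2-C4 makes up 66% of the stretching of the two forming bonds in the imaginary mode, and O3-C8 makes up 34% of the stretching of the two forming bonds in the imaginary mode.

How long are the forming bonds at this point? The optimised structure has C2-C4 measuring 2.25 Å at the transition state. The forecast of 2.20 Å for C2-C4 proved 0.05 Å too short, which counts as a hit. The second new bond appears with O3-C8 measuring 2.27 Å. The forecast of 2.42 Å for O3-C8 proved 0.15 Å too long, which counts as a hit. For scale, the path closes with C2-C4 measuring 1.44 Å at the product end of the path and O3-C8 measuring 1.34 Å.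

Lengths give only part of the answer on how far the bonds have come, and electron sharing gives the rest. The bond orders are of Wiberg's kind, in the IAO basis and the charges are IAO charges, at B3LYP-D3(BJ)/def2-SVP. The saddle point has a C2-C4 bond order of 0.26 at the transition state and an O3-C8 bond order of 0.22. C2-C4 has made 22% of its change in bond order, and O3-C8 has made 19% of its change in bond order. The two forming bonds have made 20% of their change in bond order on average. The blind forecast that the transition state would be early holds: the saddle point is early. At the transition state, C2-C4 and O3-C8 are about equally far along, and the structure has a synchronicity of 0.92 at the transition state. The remaining bonds among the reacting atoms are the next thing to inspect, and here the calculation has an N6-O3 bond order of 1.42 at the transition state, a C2-N6 bond order of 2.07 and a C4-C8 bond order of 2.60.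

Charge is best read atom by atom, each saddle-point value beside its value in the reactant. The nitrile carbon carries 0.00 e on C2 at the reactant end of the path and 0.04 e on C2 at the transition state. The oxygen carries -0.37 e on O3 at the reactant end of the path and -0.29 e on O3 at the transition state. On the alkyne, the substituted carbon has -0.06 e on C4 at the reactant end of the path and -0.10 e on C4 at the transition state. The terminal carbon has -0.21 e on C8 at the reactant end of the path and -0.17 e on C8 at the transition state.

The frontier orbitals of the two partners come next. Partner A has the HOMO of partner A at -6.8 eV at B3LYP-D3(BJ)/def2-SVP and the LUMO of partner A at -1.6 eV at B3LYP-D3(BJ)/def2-SVP. Partner B has the HOMO of partner B at -7.4 eV at B3LYP-D3(BJ)/def2-SVP and the LUMO of partner B at 0.6 eV at B3LYP-D3(BJ)/def2-SVP. The gap from the HOMO of partner A to the LUMO of partner B at B3LYP-D3(BJ)/def2-SVP, 7.3 eV, is larger than the gap from the HOMO of partner B to the LUMO of partner A at B3LYP-D3(BJ)/def2-SVP, 5.8 eV.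

The energies can now be taken in turn, beginning with the step as a whole, which comes to a reaction energy of -68.2 kcal/mol in electronic energy between the minima at the two ends of the path at B3LYP-D3(BJ)/def2-TZVP//B3LYP-D3(BJ)/def2-SVP in the gas phase. The climb can then be taken apart. Bringing each partner to its shape at the saddle point has a price, and the meeting of the two distorted partners pays part of it back. The electronic distortion energy of partner B at B3LYP-D3(BJ)/def2-SVP in the gas phase, 7.5 kcal/mol, is smaller than that of partner A, 18.2 kcal/mol. The two partners then meet with an electronic interaction energy of -16.7 kcal/mol between the two distorted partners at the transition state at B3LYP-D3(BJ)/def2-SVP in the gas phase. The 18.2 kcal/mol of electronic energy to distort partner A, the 7.5 kcal/mol of electronic energy to distort partner B and the electronic interaction energy of -16.7 kcal/mol between them add up to the barrier of 9.0 kcal/mol in electronic energy above the separated molecules at B3LYP-D3(BJ)/def2-SVP in the gas phase. The calculation's answer for the climb itself is an 18.9 kcal/mol barrier in electronic energy above the complex of the two partners at B3LYP-D3(BJ)/def2-TZVP//B3LYP-D3(BJ)/def2-SVP in the gas phase. The blind forecast of 14.0 kcal/mol for the barrier in electronic energy above the complex of the two partners at B3LYP-D3(BJ)/def2-TZVP//B3LYP-D3(BJ)/def2-SVP in the gas phase proved 4.9 kcal/mol too low. On the same geometries the more reliable ωB97M-V/def2-TZVP gives this step a reaction energy of -77.8 kcal/mol. ωB97M-V/def2-TZVP also gives this step a barrier of 20.2 kcal/mol above the complex of the two partners, though it may overshoot there.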